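What is the barrier of the step `FC(F)(F)C[C:5]#[CH:6].C[S:9][OH:1]>>C[S@:9]([C:5](CC(F)(F)F)=[CH2:6])=[O:1]`, and how far does that number move with the kind of energy and the level of theory quoted?

C6-H1 and C5-S9 have to form, and O1-H1 has to break. C5 is the inner alkyne carbon, bearing the chain that ends in the trifluoromethyl group, and C6 is the terminal carbon. S9 carries the methyl group and O1, and O1 carries H1. H1 thus passes from O1 to C6, while S9 bonds to C5 and keeps O1. C6-C5 is drawn triple on the left and double on the right, and S9-O1 goes from single to double.

The step drawn here, read from left to right, is a syn addition of a sulfenic acid to an alkyne over five centres, giving the vinyl sulfoxide.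

How high does the saddle point lie above the separated molecules? How far does that figure move from one kind of energy to the next, and from one level to another on the same geometries?

The setting, unless another is named: electronic energy, ωB97M-V/def2-TZVP//B3LYP-D3(BJ)/def2-SVP, the gas phase, with a barrier measured from the separated molecules. For the bare electronic energy, the calculation finds a barrier that comes to 12.9 kcal/mol above the separated molecules, in electronic energy at ωB97M-V/def2-TZVP//B3LYP-D3(BJ)/def2-SVP in the gas phase.

Zero-point energy is the vibrational energy that a molecule retains even in its ground vibrational state. Once that term enters, the step has a barrier that comes to 11.5 kcal/mol above the separated molecules, in electronic energy with zero-point energy at ωB97M-V/def2-TZVP//B3LYP-D3(BJ)/def2-SVP in the gas phase. Enthalpy is the next kind, with a barrier that comes to 10.8 kcal/mol above the separated molecules, in enthalpy at ωB97M-V/def2-TZVP//B3LYP-D3(BJ)/def2-SVP in the gas phase. Free energy follows, and its harmonic form gives a barrier that comes to 23.4 kcal/mol above the separated molecules, in free energy (harmonic, 1 atm) at ωB97M-V/def2-TZVP//B3LYP-D3(BJ)/def2-SVP in the gas phase. A separate treatment of the low modes brings a barrier that comes to 24.2 kcal/mol above the separated molecules, in free energy (low modes after Grimme, 1 atm) at ωB97M-V/def2-TZVP//B3LYP-D3(BJ)/def2-SVP in the gas phase. The standard state is the remaining choice. The harmonic form then gives a barrier that comes to 21.5 kcal/mol above the separated molecules, in free energy (harmonic, 1 M) at ωB97M-V/def2-TZVP//B3LYP-D3(BJ)/def2-SVP in the gas phase, and the treatment of the low modes gives a barrier that comes to 22.3 kcal/mol above the separated molecules, in free energy (low modes after Grimme, 1 M) at ωB97M-V/def2-TZVP//B3LYP-D3(BJ)/def2-SVP in the gas phase. The level of the geometry offers the same comparison as a shift: going from electronic energy to free energy (low modes after Grimme, 1 M) at B3LYP-D3(BJ)/def2-SVP in the gas phase raises the barrier, counted from the separated molecules, by 9.4 kcal/mol.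

Now the geometries stay fixed and only the electronic method changes. In the calculation, on the geometries optimised at B3LYP-D3(BJ)/def2-SVP, the saddle point's and those of the minima on both sides, the barrier in electronic energy above the separated molecules in the gas phase comes to 7.2 kcal/mol at B3LYP-D3(BJ)/def2-SVP, 4.6 kcal/mol at PBE0-D3(BJ)/def2-SVP, 12.1 kcal/mol at ωB97X-D/def2-SVP, 12.9 kcal/mol at ωB97X-D/def2-TZVP and 12.9 kcal/mol at ωB97M-V/def2-TZVP. Each shift below is counted against the level on which the geometries were optimised. The first comparison is this: going from B3LYP-D3(BJ)/def2-SVP to PBE0-D3(BJ)/def2-SVP//B3LYP-D3(BJ)/def2-SVP, in electronic energy in the gas phase, lowers the barrier, counted from the separated molecules, by 2.6 kcal/mol. The second concerns a different functional: going from B3LYP-D3(BJ)/def2-SVP to ωB97X-D/def2-SVP//B3LYP-D3(BJ)/def2-SVP, in electronic energy in the gas phase, raises the barrier, counted from the separated molecules, by 4.9 kcal/mol. With the basis set changed as well, going from B3LYP-D3(BJ)/def2-SVP to ωB97X-D/def2-TZVP//B3LYP-D3(BJ)/def2-SVP, in electronic energy in the gas phase, raises the barrier, counted from the separated molecules, by 5.7 kcal/mol.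

The path ends at `C=C(CC(F)(F)F)[S@@](C)=O`, and what remains is the energy between its two ends. The step has a -24.2 kcal/mol reaction energy between the minima at the two ends of the path, in electronic energy at ωB97M-V/def2-TZVP//B3LYP-D3(BJ)/def2-SVP in the gas phase. The step also has a -16.9 kcal/mol reaction energy between the minima at the two ends of the path, in electronic energy at B3LYP-D3(BJ)/def2-SVP in the gas phase.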